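Notes on `COC(=O)[C:1](=[CH2:6])[CH2:9][S:5][C:7]#[N:3]>>COC(=O)[C:1]([CH2:6][N:3]=[C:7]=[S:5])=[CH2:9]`: the methyl ester sits on C1, which carries no hydrogen, and the two other neighbours of C1, namely C6 and C9, are both methylene carbons. The step drawn here, read from left to right, is a [3,3]-sigmatropic rearrangement of an allylic cyanate or thiocyanate to an isocyanate or isothiocyanate.

On the left stands `[CH2:6]=[C:1]([CH2:9][S:5][C:7]#[N:3])C(=O)OC`, an allylic thiocyanate that is also a methyl ester. Its C1 has a double bond to C6 and a single bond to C9; C9 holds S5, and S5 is joined to C7, the carbon of the cyano group, whose other end is N3. On the right stands `[CH2:9]=[C:1]([CH2:6][N:3]=[C:7]=[S:5])C(=O)OC`, an allylic isothiocyanate. New on the right is N3-C6: the nitrogen end of the cyano group forms a bond to the methylene carbon C6. Gone is S5-C9, which breaks. C1-C6 drops to a single bond and C9-C1 rises to a double bond, and C9 becomes the methylene end of the carbon-carbon double bond. N3-C7 goes from the triple bond on the left to a double bond on the right, and C7-S5 rises to a double bond. Sulfur ends up terminal, bonded to C7 alone, and N3 stands between C6 and C7.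

Each reaction energy is taken between the reactant and the product, each at its lowest located minimum; the comparison is of electronic energies in the gas phase; the geometries come from B3LYP-D3(BJ)/def2-SVP and stay the same at both levels. The reaction energy of this step is -11.4 kcal/mol at B3LYP-D3(BJ)/def2-SVP, -3.0 kcal/mol at ωB97M-V/def2-TZVP; that is a shift of +8.4 kcal/mol. In this class, with 378 steps counted, the median shift is +5.6 kcal/mol and eight of ten fall between +2.3 kcal/mol and +8.8 kcal/mol; among those counted, this step lies inside that span. With a further step of this class in hand, its reaction energy at B3LYP-D3(BJ)/def2-SVP plus 5.6 kcal/mol stands for the one at ωB97M-V/def2-TZVP, allowing 3.3 kcal/mol, that span's farthest reach from its median; that margin is on the change of level alone. On this step: -11.4 kcal/mol plus 5.6 kcal/mol gives -5.8 kcal/mol; the value computed at ωB97M-V/def2-TZVP is -3.0 kcal/mol, 2.8 kcal/mol away, inside the margin.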